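`C[c:11]1[n:3][n:9][cH:4][n:7][n:6]1.CC(C)(C)[CH:10]=[CH2:1]>>CC(C)(C)[C@H:10]1[C@:11]2(C)[N:3]=[N:9][C@@H:4]([N:7]=[N:6]2)[CH2:1]1`

`C[c:11]1[n:3][n:9][cH:4][n:7][n:6]1.[CH2:10]=[CH2:1]>>C[C@@:11]12[N:3]=[N:9][C@@H:4]([N:7]=[N:6]1)[CH2:1][CH2:10]2`

As drawn, from left to right, either reaction is a Diels-Alder reaction of an azine with an alkene or allene.

The one change between the two structures is the group on C10: a tert-butyl group in the tert-butyl member, a hydrogen in the hydrogen member. The azine is the same in both, a methyl-substituted tetrazine, which is a six-membered ring of four nitrogens and two carbons. C11 carries the methyl group and C4 carries a hydrogen, with N3 and N9 on one side between them and N6 and N7 on the other. The alkene is ethene in the hydrogen member and ethene with a tert-butyl group on one carbon in the tert-butyl member.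

In both members, two bonds form: C11-C10 and C4-C1. C10-C1 drops to a single bond. In the ring, C11-N3, C11-N6, N7-C4 and N9-C4 drop to single bonds, while N3-N9 and N6-N7 rise to double bonds. Nothing breaks as drawn. The varied group sits directly on a reacting atom: C10 is one end of the new bond to C11. Each product is bicyclic, with bridgeheads C11 and C4 joined by three two-atom bridges: N3-N9, N6-N7 and C10-C1.

The kind of energy and the level stay the same throughout: electronic energy, at B3LYP-D3(BJ)/def2-SVP; no lower barrier is named where the two lie within 1.0 kcal/mol; both members' barriers are counted from the separated molecules; no structure is optimised anew in the solvent model: the geometries are the gas-phase ones.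

The tert-butyl member comes to a barrier of 13.7 kcal/mol in the gas phase, the hydrogen member to one of 8.6 kcal/mol: the two lie 5.1 kcal/mol apart, and the hydrogen member has the lower barrier.

In a conductor-like polarizable continuum model of toluene the barrier is 13.4 kcal/mol for the tert-butyl member and 8.1 kcal/mol for the hydrogen member; the hydrogen member's is the lower by 5.3 kcal/mol.

Going from the gas phase to the conductor-like model of toluene, the barrier of the tert-butyl member moves by -0.3 kcal/mol, that of the hydrogen member by -0.5 kcal/mol: the gap (the hydrogen member's barrier less the tert-butyl member's) goes from -5.1 kcal/mol to -5.3 kcal/mol and so moves by 0.2 kcal/mol.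

With 319 pairs of 277 reactions of this class counted, a gap moves by 0.3 kcal/mol in the median where a barrier moves by 0.5 kcal/mol (sizes alone), and by 0.8 kcal/mol or less in eight pairs of ten; where the gap is called in the gas phase, in 193 pairs, the order holds in the conductor-like model of toluene in 166, turns in none and is too close to call in 27; the class's count takes in this pair too.

If a further pair of this class is in question, the estimate of the gap in the conductor-like model of toluene is the gap in the gas phase, to within 0.8 kcal/mol in eight cases of ten; the barriers themselves move somewhat further: 0.5 kcal/mol in the median against 0.3 kcal/mol, less than twice as far; these numbers leave aside how near the continuum model comes to the truth.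

This pair's own move of the gap, 0.2 kcal/mol, lies within the 0.8 kcal/mol that covers eight cases of ten; the order of the two holds, with the hydrogen member the lower in the gas phase as in the conductor-like model of toluene.

How often such an estimate holds was counted on some computed cases of the class; for further cases it may hold less often.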